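I read the drawing. `C[C:6](=[CH2:8])[C-:4](C1OCCO1)[N+:1](C)=[CH2:5]>>C[C:6]1=[C:4](C2OCCO2)[N:1](C)[CH2:5][CH2:8]1`. C4 carries the formal negative charge and bears a ring with two oxygen atoms. N1 carries the formal positive charge, holds a methyl group and is double-bonded to the methylene end C5. C6 stands next to C4, holds a methyl group and is double-bonded to the methylene end C8. The open ends are C5 and C8, and these are the atoms that must meet. C5-C8 forms. C4-C6 rises to a double bond. N1-C5 drops to a single bond. C6-C8 drops to a single bond. The product has a new five-membered ring with one nitrogen in it, and it carries no formal charges.

As drawn, from left to right, this step is a 1,5-electrocyclisation of a C-vinyl azomethine ylide.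

Now my questions. How high is the barrier of this one saddle point? Does its number move with the kind of energy? Does it move with the level of theory? Does it move with the medium? I hold the saddle point fixed and take these in turn.

I need a starting convention: the level is ωB97M-V/def2-TZVP//B3LYP-D3(BJ)/def2-SVP in the gas phase, the energies are given in electronic energy and a barrier is counted from the reactant at its lowest located minimum, unless something else is named. The calculation gives a 7.5 kcal/mol barrier at ωB97M-V/def2-TZVP//B3LYP-D3(BJ)/def2-SVP in the gas phase, in electronic energy, above the reactant at its lowest located minimum.

That is my bare electronic number. I now walk through the kinds of energy, one at a time. With zero-point energy included, I write down a 7.5 kcal/mol barrier at ωB97M-V/def2-TZVP//B3LYP-D3(BJ)/def2-SVP in the gas phase, in electronic energy with zero-point energy, above the reactant at its lowest located minimum. For enthalpy, I write down a 7.1 kcal/mol barrier at ωB97M-V/def2-TZVP//B3LYP-D3(BJ)/def2-SVP in the gas phase, in enthalpy, above the reactant at its lowest located minimum. Free energy is my next stop, and there I have an 8.1 kcal/mol barrier at ωB97M-V/def2-TZVP//B3LYP-D3(BJ)/def2-SVP in the gas phase, in free energy (harmonic, 1 atm), above the reactant at its lowest located minimum. Treating the low modes after Grimme, I get a 7.8 kcal/mol barrier at ωB97M-V/def2-TZVP//B3LYP-D3(BJ)/def2-SVP in the gas phase, in free energy (low modes after Grimme, 1 atm), above the reactant at its lowest located minimum.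

The standard state remains. The standard state of a free energy for dissolved species is the fixed concentration at which each species is counted. On that footing I have an 8.1 kcal/mol barrier at ωB97M-V/def2-TZVP//B3LYP-D3(BJ)/def2-SVP in the gas phase, in free energy (harmonic, 1 M), above the reactant at its lowest located minimum. With the low modes after Grimme as well, I have a 7.8 kcal/mol barrier at ωB97M-V/def2-TZVP//B3LYP-D3(BJ)/def2-SVP in the gas phase, in free energy (low modes after Grimme, 1 M), above the reactant at its lowest located minimum.

Now I leave the kind of energy alone and turn to the level of theory. Level after level on the same structures (the saddle point and the minima on both sides, from B3LYP-D3(BJ)/def2-SVP), the barrier in electronic energy above the reactant at its lowest located minimum in the gas phase reads 7.8 kcal/mol at B3LYP-D3(BJ)/def2-SVP, 8.8 kcal/mol at B3LYP-D3(BJ)/def2-TZVP, 8.8 kcal/mol at M06-2X/6-311+G(d,p), 7.4 kcal/mol at ωB97X-D/def2-SVP and 7.5 kcal/mol at ωB97M-V/def2-TZVP. I check this against the geometry's own level, starting with the basis set. From B3LYP-D3(BJ)/def2-SVP to B3LYP-D3(BJ)/def2-TZVP//B3LYP-D3(BJ)/def2-SVP the barrier, counted from the reactant at its lowest located minimum, moves by 1.0 kcal/mol: the two values count as about the same; both barriers are in electronic energy in the gas phase. Then I change the functional. From B3LYP-D3(BJ)/def2-SVP to ωB97X-D/def2-SVP//B3LYP-D3(BJ)/def2-SVP the barrier, counted from the reactant at its lowest located minimum, moves by 0.4 kcal/mol: the two values count as about the same; both barriers are in electronic energy in the gas phase.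

The medium comes last, with two solvents and two continuum models for each. Going from the gas phase to a conductor-like polarizable continuum model of acetonitrile at B3LYP-D3(BJ)/def2-SVP, in electronic energy, moves the barrier, counted from the reactant at its lowest located minimum, by 0.1 kcal/mol: the two values count as about the same. Going from the gas phase to the SMD (solvation model based on density) continuum model of acetonitrile at B3LYP-D3(BJ)/def2-SVP, in electronic energy, moves the barrier, counted from the reactant at its lowest located minimum, by 0.8 kcal/mol: the two values count as about the same. I turn to the second solvent. Going from the gas phase to a conductor-like polarizable continuum model of toluene at B3LYP-D3(BJ)/def2-SVP, in electronic energy, moves the barrier, counted from the reactant at its lowest located minimum, by 0.1 kcal/mol: the two values count as about the same. Going from the gas phase to the SMD (solvation model based on density) continuum model of toluene at B3LYP-D3(BJ)/def2-SVP, in electronic energy, moves the barrier, counted from the reactant at its lowest located minimum, by 0.5 kcal/mol: the two values count as about the same.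

Where does the step lead? The ring closure shows a reaction energy of -43.2 kcal/mol at B3LYP-D3(BJ)/def2-SVP in the gas phase, in electronic energy, between the minima at the two ends of the path. It also shows a reaction energy of -49.3 kcal/mol at ωB97M-V/def2-TZVP//B3LYP-D3(BJ)/def2-SVP in the gas phase, in electronic energy, between the minima at the two ends of the path.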